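`[CH2:7]=[CH:4][CH:9]=[CH2:3].N#C/[CH:6]=[CH:5]\C#N`

Question: what does "the barrier" of this step mean, and how high is it in each way of counting it?

The ring in which the bonds change holds six atoms at the transition state, C7, C4, C9, C3, C5 and C6, and the reaction as drawn shows them: `[CH2:7]=[CH:4][CH:9]=[CH2:3].N#C/[CH:6]=[CH:5]\C#N>>N#C[C@H:6]1[CH2:7][CH:4]=[CH:9][CH2:3][C@H:5]1C#N`. As drawn, from left to right, this step is a Diels-Alder reaction. C7 and C3 are the end carbons of `[CH2:7]=[CH:4][CH:9]=[CH2:3]`, and C6 and C5 are the carbons of `N#C/[CH:6]=[CH:5]\C#N` that carry the cyano groups. Two bonds form, C7-C6 and C3-C5. C4-C9 rises to a double bond, and C7-C4, C9-C3 and C6-C5 each drop to a single bond. The transition state is endo, with cyano as the reference group.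

One saddle point stands behind every figure that comes next. How high does it lie above the starting molecules? What becomes of that height as each further term enters? And where does the count begin?

Throughout, energies are given in electronic energy at ωB97M-V/def2-TZVP//B3LYP-D3(BJ)/def2-SVP in the gas phase, unless something else is named, and a barrier is counted from the separated molecules. The step has a 17.0 kcal/mol barrier in electronic energy above the separated molecules at ωB97M-V/def2-TZVP//B3LYP-D3(BJ)/def2-SVP in the gas phase. The next kind of energy brings an 18.9 kcal/mol barrier in electronic energy with zero-point energy above the separated molecules at ωB97M-V/def2-TZVP//B3LYP-D3(BJ)/def2-SVP in the gas phase. The enthalpy count comes to an 18.0 kcal/mol barrier in enthalpy above the separated molecules at ωB97M-V/def2-TZVP//B3LYP-D3(BJ)/def2-SVP in the gas phase.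

The quantity that enters the rate constant of the step comes next: the difference between the transition state and the starting point of the count at a given temperature and pressure, with the thermal terms of both included.

The harmonic treatment of the vibrations gives a 31.1 kcal/mol barrier in free energy (harmonic, 1 atm) above the separated molecules at ωB97M-V/def2-TZVP//B3LYP-D3(BJ)/def2-SVP in the gas phase. Treating the low modes after Grimme gives a 31.4 kcal/mol barrier in free energy (low modes after Grimme, 1 atm) above the separated molecules at ωB97M-V/def2-TZVP//B3LYP-D3(BJ)/def2-SVP in the gas phase. A change of standard state then brings a 29.2 kcal/mol barrier in free energy (harmonic, 1 M) above the separated molecules at ωB97M-V/def2-TZVP//B3LYP-D3(BJ)/def2-SVP in the gas phase. With the low modes after Grimme, the same change brings a 29.5 kcal/mol barrier in free energy (low modes after Grimme, 1 M) above the separated molecules at ωB97M-V/def2-TZVP//B3LYP-D3(BJ)/def2-SVP in the gas phase.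

Every figure so far starts from the separated molecules. The two partners also form a complex, and the count can begin there. How far apart do the two zeros lie? Counted from the complex of the two partners the barrier in electronic energy at B3LYP-D3(BJ)/def2-SVP in the gas phase is 2.7 kcal/mol higher than counted from the separated molecules. Keep basis-set superposition in mind: with a double-zeta basis, partners that sit close use each other's basis functions, so the complex and the saddle point both come out a few kcal/mol too low relative to the separated molecules.

Now the count from the complex. The saddle point stands at a 19.1 kcal/mol barrier in electronic energy above the complex of the two partners at ωB97M-V/def2-TZVP//B3LYP-D3(BJ)/def2-SVP in the gas phase. The free-energy count from the same complex comes to a 22.6 kcal/mol barrier in free energy (low modes after Grimme, 1 M) above the complex of the two partners at ωB97M-V/def2-TZVP//B3LYP-D3(BJ)/def2-SVP in the gas phase.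

Where does the step lead? The path has a -43.0 kcal/mol reaction energy in electronic energy between the minima at the two ends of the path at B3LYP-D3(BJ)/def2-SVP in the gas phase. The step has a -47.4 kcal/mol reaction energy in electronic energy between the minima at the two ends of the path at ωB97M-V/def2-TZVP//B3LYP-D3(BJ)/def2-SVP in the gas phase.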